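`[H]/[N:5]=[C:1](\C)[CH:8]1C[C:4]1=C`

The ring of four reacting atoms in which the bonds change at the saddle point, C1, C8, C4 and N5, belongs to the step `[H]/[N:5]=[C:1](\C)[CH:8]1C[C:4]1=C>>C=[C:4]1C[CH:8]=[C:1](C)[NH:5]1`. In this step a carbon-nitrogen bond forms, a carbon-carbon bond breaks, a carbon-carbon single bond becomes a double bond and a carbon-nitrogen double bond becomes a single bond; the steps of its class, steps that start from one molecule, taken from a public data set and computed anew, all share this pattern of bonds between the same elements. In the steps of one class the same bonds change and the same ones share an atom; the members have at most 10 non-hydrogen atoms. The reactant `[H]/[N:5]=[C:1](\C)[CH:8]1C[C:4]1=C` is an imine joined to a three-membered carbon ring. C1 bears a methyl group and the double bond to N5, and N5 bears one hydrogen. C1 is attached to C8, a ring carbon with one hydrogen. C8 and C4 are neighbours in the three-membered ring, whose third member is a methylene carbon, and C4 carries an exocyclic methylene group through a carbon-carbon double bond. C8-C4 breaks, which opens the three-membered ring, and C4-N5 forms. C8-C1 rises to a double bond and C1-N5 drops to a single bond. The product `C=[C:4]1C[CH:8]=[C:1](C)[NH:5]1` has a new five-membered ring of N5, C1, C8, the methylene carbon and C4. N5 now bears C1, C4 and its hydrogen. C4 bears N5, the ring methylene carbon and the exocyclic methylene group. C8 bears one hydrogen and the new double bond to C1. B3LYP-D3(BJ)/def2-SVP, gas phase, for energies, geometries and harmonic frequencies alike; in this class one molecule passes through the saddle point, and both barriers count from the minimum at the reactant end of the path. Vibrations keep half a quantum each even at absolute zero: the zero-point energy; its change on the way to the saddle point goes into the barrier. In electronic energy the barrier is 53.4 kcal/mol, with zero-point energy 50.9 kcal/mol: this step's correction comes to -2.5 kcal/mol. 281 steps counted for the class: a median correction of -2.1 kcal/mol, four in five between -3.2 kcal/mol and -1.4 kcal/mol; this step's correction lies inside that range. To estimate a further step of this class, take 2.1 kcal/mol off its electronic barrier and expect to be within 1.1 kcal/mol, as for at least four in five counted steps. The rule's answer for this step is 51.3 kcal/mol, the calculated barrier 50.9 kcal/mol; they part by 0.4 kcal/mol: inside the margin.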